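Which bonds have to be made and which broken in `O=[S:8]1(=O)[CH2:9][CH:7]=[CH:6][CH:3]=[C:4](C(F)(F)F)[CH2:1]1>>O=[S:8]=O.FC(F)(F)[C:4](/[CH:3]=[CH:6]\[CH:7]=[CH2:9])=[CH2:1]`? Reading the drawing, C9-S8 and C1-S8 break, and the sulfur leaves with both its oxygens. No pair of atoms becomes newly bonded. What has to be made lies in the carbon chain: C9-C7 rises to a double bond, C6-C3 rises to a double bond and C4-C1 rises to a double bond. Meanwhile C7-C6 drops to a single bond and C3-C4 drops to a single bond. The ring as drawn has seven atoms, and the trifluoromethyl group stays on C4.

The step drawn here, read from left to right, is a cheletropic loss of sulfur dioxide from a 2,7-dihydrothiepine 1,1-dioxide to a hexa-1,3,5-triene whose middle double bond is cis along the chain.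

What has to be known about this step? How high does the saddle point stand above the ring, where do the separated products lie, and how much of each answer belongs to the level of theory? The saddle point and the minima on both sides were optimised at B3LYP-D3(BJ)/def2-SVP, and every other level here is a single point on those structures. Unless something else is named, an energy here is an electronic energy at B3LYP-D3(BJ)/def2-SVP in the gas phase, and a barrier is counted from the reactant at its lowest located minimum.

Start where the structures were found. The saddle point stands at a 20.7 kcal/mol barrier in electronic energy above the reactant at its lowest located minimum at B3LYP-D3(BJ)/def2-SVP in the gas phase. For the other end of the path, the calculation has a reaction energy in electronic energy between the separate, relaxed molecules of the two sides at B3LYP-D3(BJ)/def2-SVP in the gas phase that comes to 14.1 kcal/mol.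

Do those answers survive another functional with the same basis set? Take PBE0-D3(BJ)/def2-SVP next. The saddle point stands at a 29.0 kcal/mol barrier in electronic energy above the reactant at its lowest located minimum at PBE0-D3(BJ)/def2-SVP//B3LYP-D3(BJ)/def2-SVP in the gas phase. The products come in with a reaction energy in electronic energy between the separate, relaxed molecules of the two sides at PBE0-D3(BJ)/def2-SVP//B3LYP-D3(BJ)/def2-SVP in the gas phase that comes to 25.5 kcal/mol. Set against B3LYP-D3(BJ)/def2-SVP, PBE0-D3(BJ)/def2-SVP//B3LYP-D3(BJ)/def2-SVP raises the barrier, counted from the reactant at its lowest located minimum, by 8.3 kcal/mol, both in electronic energy in the gas phase.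

That leaves the basis set as the open question. The functional stays and the basis set changes, which brings in PBE0-D3(BJ)/def2-TZVP. What does the sceptic find there? The saddle point stands at a 34.3 kcal/mol barrier in electronic energy above the reactant at its lowest located minimum at PBE0-D3(BJ)/def2-TZVP//B3LYP-D3(BJ)/def2-SVP in the gas phase. The products come in with a reaction energy in electronic energy between the separate, relaxed molecules of the two sides at PBE0-D3(BJ)/def2-TZVP//B3LYP-D3(BJ)/def2-SVP in the gas phase that comes to 30.2 kcal/mol. Set against B3LYP-D3(BJ)/def2-SVP, PBE0-D3(BJ)/def2-TZVP//B3LYP-D3(BJ)/def2-SVP raises the barrier, counted from the reactant at its lowest located minimum, by 13.6 kcal/mol, both in electronic energy in the gas phase. Outside that comparison, ωB97M-V/def2-TZVP, which benchmarks usually find more accurate, gives this step a reaction energy of +22.8 kcal/mol on the same geometries.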